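The bonds that have to be made and broken are named by the atom labels of the reaction as drawn: `C/[N:8]=[N+:2](\C)[N-:4]C(=O)C(F)(F)F.COC[CH:7]=[CH2:3]>>COC[C@H:7]1[N:4](C(=O)C(F)(F)F)[N:2](C)[N:8](C)[CH2:3]1`. As drawn, from left to right, this step is a 1,3-dipolar cycloaddition of an azimine to an alkene. Two bonds have to be made, N8-C3 and N4-C7, and nothing leaves either molecule. The azimine `C/[N:8]=[N+:2](\C)[N-:4]C(=O)C(F)(F)F` is an open chain of three nitrogen atoms, N8, N2 and N4. N8 carries a methyl group and is drawn with a double bond to N2. N2, the middle atom, carries a second methyl group and the formal positive charge. N4, the other end of the chain, carries the formal negative charge and a trifluoroacetyl group, joined through its carbonyl carbon. The alkene `COC[CH:7]=[CH2:3]` is allyl methyl ether: C3 is its terminal methylene carbon, double-bonded to C7, and C7 bears one hydrogen and a methoxymethyl group. N8-C3 forms between the methyl-bearing end of the chain and the methylene end of the alkene. N4-C7 forms between the acylated end of the chain and the substituted alkene carbon. N8-N2 drops to a single bond, and C3-C7 drops to a single bond. The product `COC[C@H:7]1[N:4](C(=O)C(F)(F)F)[N:2](C)[N:8](C)[CH2:3]1` has a saturated ring of five atoms, three nitrogens in a row and two carbons, and both formal charges are gone. N8 and N2 each bear a methyl group, N4 bears the trifluoroacetyl group, C3 bears two hydrogens, and C7 bears the methoxymethyl group and one hydrogen and is drawn as a new stereocentre. The geometries come from B3LYP-D3(BJ)/def2-SVP; the barriers, electronic energies in the gas phase, count from the separated molecules. 11.5 kcal/mol at M06-2X/def2-TZVP, 10.4 kcal/mol at ωB97M-V/def2-TZVP: this step's barrier moves by -1.1 kcal/mol between the two. Of its class 162 steps are computed alike: for them that move has a median of -0.6 kcal/mol, and eight of ten lie between -1.4 kcal/mol and +0.2 kcal/mol: this step lies inside that span. The barrier at M06-2X/def2-TZVP with the class's median added came within 0.8 kcal/mol of the barrier at ωB97M-V/def2-TZVP in eight of ten or more of these steps: allow for as much on a next step of the class. On this step itself 11.5 kcal/mol with the median added gives 10.9 kcal/mol, 0.5 kcal/mol from the 10.4 kcal/mol at ωB97M-V/def2-TZVP: within that allowance; without the median added the miss is 1.1 kcal/mol; this step is itself among the 162 steps counted.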